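`FC(F)(F)[C:4]#[N+:8][O-:7].CO[C@H](C)[CH:6]=[O:3]`

Read off the structures as drawn, the trifluoromethyl group sits directly on C4 of one molecule, and a carbon bearing a methoxy group, a methyl group and a hydrogen sits directly on C6 of the other: `FC(F)(F)[C:4]#[N+:8][O-:7].CO[C@H](C)[CH:6]=[O:3]>>CO[C@H](C)[C@H:6]1[O:7][N:8]=[C:4](C(F)(F)F)[O:3]1`. The step drawn here, read from left to right, is a 1,3-dipolar cycloaddition of a nitrile oxide to a carbonyl group.

The reacting atoms of the nitrile oxide `[O-:7][N+:8]#[C:4]C(F)(F)F` form a chain of C4, N8 and O7. C4 is joined to N8 by a triple bond, N8 bears a formal positive charge, and O7, joined to N8 by a single bond, bears a formal negative charge. C4 carries no hydrogen, and its one other neighbour is the carbon of the trifluoromethyl group with its three fluorines. The aldehyde `CO[C@H](C)[CH:6]=[O:3]` offers its formyl group: C6 is double-bonded to O3 and bears one hydrogen. The carbon next to C6 is a stereocentre, drawn with one defined configuration, and none of the bonds to its methoxy oxygen, its methyl group or its hydrogen changes.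

Two bonds form in this step. C4-O3 joins the nitrile oxide carbon to the aldehyde oxygen, and O7-C6 joins the nitrile oxide oxygen to the aldehyde carbon. O3-C6 drops to a single bond, and C4-N8, a triple bond in the reactant, is drawn as a double bond in the product. New in the product `CO[C@H](C)[C@H:6]1[O:7][N:8]=[C:4](C(F)(F)F)[O:3]1` is a five-membered ring of C6, O7, N8, C4 and O3, drawn without formal charges. In that ring C4 bears the trifluoromethyl group, while C6 bears its hydrogen and the side chain and is a new stereocentre, drawn with one defined configuration.

Barriers from the separated molecules, in electronic energy, in the gas phase, on geometries optimised at B3LYP-D3(BJ)/def2-SVP. From B3LYP-D3(BJ)/def2-SVP to ωB97M-V/def2-TZVP this step's barrier goes from 11.6 kcal/mol to 14.6 kcal/mol: by +3.0 kcal/mol. In its class, 47 steps computed alike, the same change comes to +2.2 kcal/mol in the median and to between +1.5 kcal/mol and +3.0 kcal/mol in eight of ten: this step lies at the upper edge of that span. The barrier at B3LYP-D3(BJ)/def2-SVP with the class's median added came within 0.8 kcal/mol of the barrier at ωB97M-V/def2-TZVP in eight of ten or more of these steps: allow for as much on a next step of the class. For this step too the sum came within the allowance: 13.8 kcal/mol, 0.8 kcal/mol from its barrier at ωB97M-V/def2-TZVP; without the median added the miss is 3.0 kcal/mol; this step is one of the 47 steps counted.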